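As drawn, `C[C:3]1=[C:5](C)[C@@H:1](Cc2ccccc2)[C:2]1=O>>C[C:3](/[C:5](C)=[CH:1]\Cc1ccccc1)=[C:2]=O` carries a methyl group on C3 and another methyl group on C5, the two ends of the ring double bond. C1 is a stereogenic centre bearing one hydrogen and a benzyl group, a methylene linked to a phenyl ring. It stands between C5 and the carbonyl carbon C2, whose ring neighbours are C1 and C3. The reactant is a cyclic ketone whose four-membered carbon ring holds one carbon-carbon double bond beside the carbonyl group.

The reaction opens this ring at a single place: C2-C1 breaks, which parts the carbonyl carbon from the carbon that bears the benzyl group. C2-C3 rises to a double bond, C3-C5 drops to a single bond, and C5-C1 rises to a double bond. The product is an open-chain ketene. In it, C2 is the central carbon of the ketene unit, doubly bonded to C3 and to its oxygen, and C1 has lost its stereogenic centre and now stands in a double bond to C5, drawn with one defined geometry.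

A card (the numbers of one class's reactions, counted together) of this reaction's class rests on 31 reactions that we have computed ourselves; each is, as drawn, an electrocyclic ring opening of a cyclobutenone to a vinylketene; they all start from a cyclobutenone with one group or two groups at position 4 and a substituted alkyl group at position 3 or 4; where a reaction has more than one path, the card counts the one that forms the new stereogenic double bond in the (Z) form. Measured from the minimum at the reactant end of the path, every barrier here is an electronic energy at ωB97M-V/def2-TZVP//B3LYP-D3(BJ)/def2-SVP in the gas phase. The barriers on the card centre on a median of 30.5 kcal/mol and, for eight of ten, stay between 24.9 kcal/mol and 32.5 kcal/mol. Tried on its own members, each left out in turn, the median of the others misses the calculated barrier by 3.1 kcal/mol on the mean; 45% of these estimates lie within two kcal/mol. Left out in its turn, this reaction is given 29.9 kcal/mol. The barrier that the calculation finds for this reaction is 33.9 kcal/mol. This reaction's barrier falls over the upper end of the span of eight of ten of the card's barriers. The estimate missed by 4.0 kcal/mol, too low; that is larger than the card's mean error of 3.1 kcal/mol. At the saddle point, eight of ten of the card's reactions show C2-C1 at 2.09 Å to 2.18 Å; estimate 2.12 Å, calculation 2.15 Å.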